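`CC(=O)OC[C:2]1=[CH:4][C@H:6](C)[S:5](=O)(=O)[CH2:1]1>>CC(=O)OC[C:2](/[CH:4]=[CH:6]/C)=[CH2:1].O=[S:5]=O`

`CC(=O)[C:2]1=[CH:4][C@H:6](C)[S:5](=O)(=O)[CH2:1]1>>CC(=O)[C:2](/[CH:4]=[CH:6]/C)=[CH2:1].O=[S:5]=O`

The two reactions shown share their class: either one, taken from left to right as drawn, is a cheletropic loss of sulfur dioxide from a 3-sulfolene to a diene.

The acetoxymethyl member and the acetyl member share one ring on the left-hand side: five atoms, one sulfur and four carbons, with two oxygens on the sulfur. In this ring, S5 is bonded to the methylene carbon C1 and to C6, which bears a methyl group, while C2 is double-bonded to C4. The right-hand side of each member holds two molecules: an open-chain diene and sulfur dioxide, which consists of S5 and its two oxygens. C6-S5 and C1-S5 break, and the ring is gone. C2-C1 rises to a double bond, C6-C4 rises to a double bond, and C4-C2 drops to a single bond. The one group that is changed stands on C2: acetoxymethyl in the acetoxymethyl member, acetyl in the acetyl member. On both sides, the group therefore sits on an atom whose bonds change, and that atom is next to C1, which loses its bond to S5. In the acetoxymethyl member, a methylene carbon links C2 to the ester oxygen and the carbonyl group beyond it. In the acetyl member, the carbonyl carbon is bonded to C2 itself.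

Right-hand side less left-hand side, taken between the separate, relaxed molecules of the two sides: that is either member's reaction energy; gas phase and electronic energy are common to the four reaction energies; lower means more negative or less positive, and a lower member is named only where the two differ by more than 1.0 kcal/mol; the structures of reactants and products were optimised once, at B3LYP-D3(BJ)/def2-SVP, and both levels use them. The acetoxymethyl member's reaction energy at B3LYP/def2-SVP amounts to 1.0 kcal/mol, the acetyl member's to 3.0 kcal/mol: a difference of 2.0 kcal/mol, and the acetoxymethyl member lies lower. At B3LYP-D3(BJ)/def2-SVP the acetoxymethyl member shows a reaction energy of 8.8 kcal/mol, the acetyl member one of 10.8 kcal/mol; the difference comes to 2.0 kcal/mol, and the lower value belongs to the acetoxymethyl member. Run the acetyl member's reaction forwards and the acetoxymethyl member's backwards, on paper: the energy of that exchange is the acetyl member's reaction energy less the acetoxymethyl member's. The acetoxymethyl member's reaction energy shifts by +7.8 kcal/mol between B3LYP/def2-SVP and B3LYP-D3(BJ)/def2-SVP; the acetyl member's shifts by +7.8 kcal/mol; the difference is +2.0 kcal/mol both times: unchanged to the tenth. Within the class (397 counted pairs from 293 reactions), the median shift of a reaction energy is 7.8 kcal/mol in size, the median change of a difference 0.3 kcal/mol; eight in ten differences change by 0.9 kcal/mol or less; for the 300 pairs that can be ranked at B3LYP/def2-SVP, the ranking at B3LYP-D3(BJ)/def2-SVP is the same in 284, reversed in none and too close to call in 16; this pair is part of that count. If the pair is a new one of this class, the difference at B3LYP-D3(BJ)/def2-SVP can be put equal to the one at B3LYP/def2-SVP, a rule that is off by 0.9 kcal/mol or less eight times out of ten; the lower member stays the lower in 284 of 300 pairs that can be ranked; for a single reaction energy the median shift is 7.8 kcal/mol, two times the difference's 0.3 kcal/mol or more; the counts compare one setting with the other and give no verdict on either level. The rule holds exactly here: the difference is the same to the tenth at both settings; at B3LYP/def2-SVP as at B3LYP-D3(BJ)/def2-SVP, the lower reaction energy belongs to the acetoxymethyl member.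

How often such an estimate holds was counted on some computed cases of the class; for further cases it may hold less often.

With the geometries unchanged, a better level, ωB97M-V/def2-TZVP, gives reaction energies of +17.7 kcal/mol for the acetoxymethyl member and +20.2 kcal/mol for the acetyl member.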